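`CO[B:7](OC)[CH2:9][C:4]#[C:3]c1ncco1.C[CH:6]=[O:2]>>CO[B:7](OC)[O:2][C@H:6](C)[C:3](c1ncco1)=[C:4]=[CH2:9]`

`CO[B:7](OC)[CH2:9][C:4]#[C:3]C.C[CH:6]=[O:2]>>CO[B:7](OC)[O:2][C@H:6](C)[C:3](C)=[C:4]=[CH2:9]`

The two reactions shown share their class: either one, taken from left to right as drawn, is a propargylboration of an aldehyde, in which the far end of the triple bond takes the carbonyl carbon over a ring of six.

Shared by both reactions: the left-hand side holds two molecules, and one of them is the same aldehyde, with C6 double-bonded to O2. The other has boron B7 carrying two methoxy groups and bonded to the methylene carbon C9; C9 is bonded to C4, and C4 to C3 by a triple bond. The right-hand side of each is one molecule. There, O2 links B7 to C6, C6 is bonded to C3, and C3, C4 and C9 make up an allene with C9 as its methylene end.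

Bond changes, for both members at once: C3-C6 forms and B7-O2 forms, two new bonds; C9-B7 breaks. O2-C6 drops to a single bond, C4-C9 rises to a double bond, and C3-C4 is triple on the left and double on the right.

The one changed group sits on C3. In the oxazol-2-yl member it is a five-membered oxazole ring, joined to C3 through the ring carbon between its oxygen and nitrogen. In the methyl member it is a methyl group. On the left-hand side of each member, the group's C3 is an end of the triple bond, next to C4. On the right-hand side it stays on C3, now an atom of the allene and the carbon bearing the new bond to C6. Either way the group stands directly on an atom whose bonds change.

The four reaction energies are electronic energies, computed at B3LYP-D3(BJ)/def2-SVP; either member's reaction energy is a difference between the separate, relaxed molecules of the two sides: right-hand side less left-hand side; the four numbers rest on the structures optimised in the gas phase; lower means further towards the negative; at 1.0 kcal/mol or less apart, two reaction energies are too close to call.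

The reaction energies in the gas phase are -47.8 kcal/mol (the oxazol-2-yl member) and -44.5 kcal/mol (the methyl member): the oxazol-2-yl member is lower in reaction energy by 3.3 kcal/mol.

In a conductor-like polarizable continuum model of toluene the oxazol-2-yl member shows a reaction energy of -45.6 kcal/mol, the methyl member one of -42.4 kcal/mol: a difference of 3.2 kcal/mol, and the oxazol-2-yl member lies lower.

On paper, the methyl member's reaction forwards and the oxazol-2-yl member's backwards add up to an exchange, whose energy is the methyl member's reaction energy less the oxazol-2-yl member's.

The shifts from the gas phase to the conductor-like model of toluene are +2.2 kcal/mol (the oxazol-2-yl member) and +2.1 kcal/mol (the methyl member): the difference goes from +3.3 kcal/mol to +3.2 kcal/mol, a change of 0.1 kcal/mol.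

In this class, where 37 pairs of 41 reactions are counted, by size, reaction energies shift by 1.9 kcal/mol in the median and differences change by 0.2 kcal/mol; eight in ten differences change by no more than 0.4 kcal/mol; ranking is possible in the gas phase for 26 pairs: in the conductor-like model of toluene the ranking comes out the same in 26, opposite in none, too close to call in none; this pair was itself counted for the class.

Looking ahead to the next pair of this class, take the difference in the conductor-like model of toluene to be its value in the gas phase: within 0.4 kcal/mol of that value eight times out of ten; of the 26 ranked pairs the ranking survives in 26; one reaction energy alone shifts by 1.9 kcal/mol in the median, at least double the 0.2 kcal/mol of a difference; the accuracy of the continuum model is not what these counts test.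

This pair: a change of 0.1 kcal/mol in the difference, within the 0.4 kcal/mol that covers eight pairs in ten; the oxazol-2-yl member stays the lower member, in the gas phase and in the conductor-like model of toluene.

How often such an estimate holds was counted on some computed cases of the class; for further cases it may hold less often.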